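A: The drawing comes first: `N(C(=O)CC)C[C@@H]1OC(=O)N([c:5]2[cH:7][cH:1]c(c(F)c2)-n2cc3ncccc3c2)C1.[CH3:2]>>c12cn(cc1nccc2)C1[CH:1][C@H:7]([CH3:2])[C:5](=CC=1F)N1C[C@@H](OC1=O)CNC(=O)CC`. The forecaster pictured a ring radical with the unpaired electron spread over C1 and the positions conjugated with it, C5 among them. In kind, the step is an addition of a small carbon radical to a ring carbon of a six-membered aromatic ring.

B: Where is the attack?

A: At C7. It carries a hydrogen and lies between C1 and C5, and C5 bears the nitrogen of the cyclic carbamate.

B: Would the groups on the ring change the height of the barrier?

A: The forecaster reasoned that they would shift it only modestly. It reasoned that the methyl radical would be close to neutral in polarity.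

B: And the height itself?

A: The forecaster expected a climb in electronic energy similar to methyl addition to a simple arene, perhaps slightly lower here. It reasoned that joining two separate species at standard state would add an entropy penalty to the free energy barrier.

B: What about the geometry at the top?

A: The forecaster reasoned that a strong new sigma bond would make up for what the ring would give up, so the transition state should come fairly early. It expected the forming C7-C2 bond to remain long, well beyond a normal single bond.

B: Now the calculation. How high is the climb?

A: For the energies, the scale is gas-phase free energy (298 K and 1 atm, Grimme's treatment of low modes), from the separated molecules. The origin of the energies and structures is OrbMol v2, which is a neural network potential. The calculation assigns the step a barrier of 19.1 kcal/mol. The blind forecast of 17.0 kcal/mol for the barrier turned out 2.1 kcal/mol too low. One initial conformer lies behind the barrier.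

B: And the balance between the two sides?

A: The step comes out with a reaction energy that comes to -2.6 kcal/mol between the separate, relaxed molecules of the two sides.

B: What do the ring bonds at the attacked carbon look like?

A: On the C1 side, the computed structures have C7-C1 of length 1.38 Å at the reactant end of the path, a C7-C1 distance of 1.41 Å at the saddle point and a C7-C1 distance of 1.50 Å at the end of the path.

B: And on the C5 side?

A: There the same three structures have a C5-C7 length of 1.39 Å at the reactant end of the path, a C5-C7 distance of 1.42 Å at the transition state and a C5-C7 distance of 1.51 Å at the product end of the path.

B: That leaves the new bond.

A: For the new bond, the computation yields a C7-C2 separation of 1.54 Å at the path's product end and a C7-C2 distance of 2.17 Å at the saddle point. The forecast of 2.29 Å for C7-C2 turned out 0.12 Å too long. The potential was trained to match ωB97M-V/def2-TZVPD. To match DFT on similar steps, the energy of the separated reactants was raised by four tenths of a kcal/mol.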